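I start with the bonds that have to change in `CC(C)C[C:9]#[N+:2][N-:5][CH:4]=[CH2:7]>>CC(C)C[C:9]1=[N:2][N:5]=[CH:4][CH2:7]1`. C9-C7 forms, and that is the one new bond. Nothing is drawn as breaking. C9 is joined to C7, so a ring closes. C9-N2 goes from triple to double in the drawing. C4-C7 drops to a single bond. N5-C4 rises to a double bond. N5-N2 is drawn single on both sides. N2 carries a plus charge and N5 a minus charge in the reactant, and the product carries neither. The branched alkyl chain stays on C9. The product has a five-membered ring. As drawn, from left to right, this step is a 1,5-electrocyclisation of an N-vinyl nitrile imine.

Now my questions. How high is the saddle point? Does that height move as I pass from one kind of energy to the next? Does it move if I count from another minimum? Where does the step end up?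

I need a convention before any energy. What follows is electronic energy at ωB97M-V/def2-TZVP on geometries from B3LYP-D3(BJ)/def2-SVP in the gas phase wherever nothing else is named, with each barrier counted from the reactant at its lowest located minimum. I begin with the bare electronic energy, and the calculation gives a barrier of 14.8 kcal/mol in electronic energy above the reactant at its lowest located minimum at ωB97M-V/def2-TZVP//B3LYP-D3(BJ)/def2-SVP in the gas phase.

I take the kinds of energy in turn. Zero-point energy is next, and I write down a barrier of 13.9 kcal/mol in electronic energy with zero-point energy above the reactant at its lowest located minimum at ωB97M-V/def2-TZVP//B3LYP-D3(BJ)/def2-SVP in the gas phase. Then enthalpy, where I have a barrier of 13.2 kcal/mol in enthalpy above the reactant at its lowest located minimum at ωB97M-V/def2-TZVP//B3LYP-D3(BJ)/def2-SVP in the gas phase. For that same kind of energy, going from electronic energy to enthalpy at B3LYP-D3(BJ)/def2-SVP in the gas phase lowers the barrier, counted from the reactant at its lowest located minimum, by 1.6 kcal/mol. I move on to harmonic free energy and note a barrier of 14.9 kcal/mol in free energy (harmonic, 1 atm) above the reactant at its lowest located minimum at ωB97M-V/def2-TZVP//B3LYP-D3(BJ)/def2-SVP in the gas phase.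

The low modes come next. The treatment after Grimme gives each vibration an entropy between that of a harmonic oscillator and that of a free rotor, and the softer the vibration, the closer it lies to the rotor, while zero-point energy and enthalpy stay harmonic. With that treatment I reach a barrier of 14.6 kcal/mol in free energy (low modes after Grimme, 1 atm) above the reactant at its lowest located minimum at ωB97M-V/def2-TZVP//B3LYP-D3(BJ)/def2-SVP in the gas phase.

One setting remains, the standard state. The harmonic treatment now comes to a barrier of 14.9 kcal/mol in free energy (harmonic, 1 M) above the reactant at its lowest located minimum at ωB97M-V/def2-TZVP//B3LYP-D3(BJ)/def2-SVP in the gas phase. The Grimme treatment comes to a barrier of 14.6 kcal/mol in free energy (low modes after Grimme, 1 M) above the reactant at its lowest located minimum at ωB97M-V/def2-TZVP//B3LYP-D3(BJ)/def2-SVP in the gas phase.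

Now the starting point. This step has one molecule and no partner, so I have no separated pair to count from. The minimum at the reactant end of the path is a starting point of its own. I go back to electronic energy and alter only the zero. From that minimum I get a barrier of 14.6 kcal/mol in electronic energy above the minimum at the reactant end of the path at ωB97M-V/def2-TZVP//B3LYP-D3(BJ)/def2-SVP in the gas phase.

Last, where does the step lead? The geometry level has a reaction energy of -36.5 kcal/mol in electronic energy between the minima at the two ends of the path at B3LYP-D3(BJ)/def2-SVP in the gas phase. The step shows a reaction energy of -47.1 kcal/mol in electronic energy between the minima at the two ends of the path at ωB97M-V/def2-TZVP//B3LYP-D3(BJ)/def2-SVP in the gas phase.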